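In the azine `C[c:7]1[n:2][n:8][cH:9][n:1][n:5]1`, C7 carries a methyl group and C9 a hydrogen atom, and each has two ring nitrogen neighbours: N2 and N5 at C7, N8 and N1 at C9. In the alkene `CC[C:4](C)=[CH2:11]`, C4 carries a methyl group and an ethyl group, and C11 is a methylene end with two hydrogen atoms. The product on the right is `CC[C@@:4]1(C)[C@:7]2(C)[N:2]=[N:8][C@@H:9]([N:1]=[N:5]2)[CH2:11]1`, one molecule that holds the atoms of both partners. The step drawn here, read from left to right, is a Diels-Alder reaction of an azine with an alkene.

Two bonds form: C7-C4 joins the ring carbon with the methyl group to the alkene carbon with the methyl and ethyl groups, and C9-C11 joins the ring carbon with the hydrogen atom to the methylene end. No bond breaks in the drawing. C4-C11 drops to a single bond. In the former ring, C7-N2, C7-N5, N8-C9 and N1-C9 drop to single bonds, and N2-N8 and N5-N1 rise to double bonds. C7 and C9 are the bridgeheads of a bicyclic skeleton, linked through the pair N2 and N8, the pair N5 and N1, and the pair C4 and C11.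

The energies are electronic, in the gas phase; both levels are run on one set of geometries, from B3LYP-D3(BJ)/def2-SVP; by reaction energy is meant the difference between the separate, relaxed molecules of the two sides. From M06-2X/def2-TZVP to ωB97M-V/def2-TZVP this step's reaction energy goes from -20.2 kcal/mol to -23.0 kcal/mol, a shift of -2.8 kcal/mol. For this class (586 counted steps), shifts run from -3.7 kcal/mol to -2.6 kcal/mol in eight cases of ten, with a median of -3.1 kcal/mol; this step, one of those counted, lies inside that span. For a further step in this class, its reaction energy at M06-2X/def2-TZVP less 3.1 kcal/mol stands for the one at ωB97M-V/def2-TZVP, give or take 0.6 kcal/mol (how far that span reaches from its median); what the margin covers is the shift's spread among the counted steps, not the error of either level. Worked on this step, -20.2 kcal/mol less 3.1 kcal/mol makes -23.3 kcal/mol, against -23.0 kcal/mol at ωB97M-V/def2-TZVP, 0.3 kcal/mol away, inside the margin.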